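`[CH3:6][OH:9].N#Cc1cccc([C:1](C(F)(F)F)=[O:5])c1`

H6-C1 and H9-O5 must form, and H6-C6 and O9-H9 must break, in the reaction `[CH3:6][OH:9].N#Cc1cccc([C:1](C(F)(F)F)=[O:5])c1>>[CH2:6]=[O:9].N#Cc1cccc([C@@H:1](C(F)(F)F)[OH:5])c1`. As drawn, from left to right, this step is an uncatalysed transfer of two hydrogens from an alcohol to a carbonyl group.

The alcohol is methanol. C6 carries three hydrogens, H6 among them, and a single bond to O9, and O9 carries H9. Nothing else is attached to either atom. The carbonyl partner is a ketone. Its carbonyl carbon C1 is double-bonded to O5 and has two carbon neighbours: the carbon of a trifluoromethyl group on one side and a benzene ring on the other. That six-membered ring also bears a cyano group, meta to C1, with one ring carbon between the two ring positions that carry substituents. The ring, the cyano group and the trifluoromethyl group stand outside the bonds that change in this step.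

H6 passes from C6 to C1, and H9 passes from O9 to O5. Each hydrogen goes from one molecule to the other. C6-O9 rises to a double bond, and C1-O5 drops to a single bond. One product is formaldehyde: C6 now bears two hydrogens and a double bond to O9, and O9 has no hydrogen left. The other product is a secondary alcohol: C1 now bears the former H6, O5 and its two carbon groups, and O5 bears the former H9. The new stereocentre at C1 is drawn as a single enantiomer.

Both barriers are electronic energies in the gas phase, counted from the separated molecules, on geometries from B3LYP-D3(BJ)/def2-SVP. From B3LYP-D3(BJ)/def2-SVP to B3LYP-D3(BJ)/def2-TZVP this step's barrier goes from 20.5 kcal/mol to 26.6 kcal/mol: by +6.1 kcal/mol. In its class, 38 steps computed alike, the same change comes to +5.4 kcal/mol in the median and to between +4.4 kcal/mol and +6.1 kcal/mol in eight of ten: this step lies at the upper edge of that span. Add the class's median to a barrier at B3LYP-D3(BJ)/def2-SVP: in eight of ten or more of these steps the sum lay within 1.0 kcal/mol of the barrier at B3LYP-D3(BJ)/def2-TZVP; on a next step of the class allow for as much. Tried on this step: 25.9 kcal/mol expected, 26.6 kcal/mol found at B3LYP-D3(BJ)/def2-TZVP: off by 0.7 kcal/mol, inside the allowance.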